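What changes at the reacting atoms in `c1ccc(C[NH2+:3][BH3-:6])cc1.C[N:9]=[CH2:7]>>c1ccc(C[NH:3][BH2:6])cc1.C[NH:9][CH3:7]`, and what barrier does the calculation give for it? N3 of `[BH3-:6][NH2+:3]Cc1ccccc1` bears a benzyl group, B6 and two hydrogens, H3 among them, and carries a formal positive charge. B6 bears three hydrogens, H6 among them, and carries a formal negative charge. In `[CH2:7]=[N:9]C`, N9 bears a methyl group and is doubly bonded to C7, a methylene end. As drawn, from left to right, this step is a transfer of two hydrogens from an amine borane to an imine. H3 passes from N3 to N9: H3-N3 breaks and H3-N9 forms. H6 passes from B6 to C7: B6-H6 breaks and H6-C7 forms. C7-N9 drops to a single bond. In `C[NH:9][CH3:7]`, N9 bears the former H3 and two methyl groups, one of them built on C7 with the former H6 as its new hydrogen. In `[BH2:6][NH:3]Cc1ccccc1`, N3 bears one hydrogen beside the benzyl group, B6 bears two hydrogens, and neither atom carries a formal charge. One level serves throughout, B3LYP-D3(BJ)/def2-SVP, and the energies are electronic; the zero of every barrier is the separated molecules; the geometries are those optimised in the gas phase, and a solvent model enters by single-point energies on them. From the gas phase to a conductor-like polarizable continuum model of toluene this step's barrier goes from 5.3 kcal/mol to 10.1 kcal/mol; the shift with the change of medium is +4.8 kcal/mol. Among the steps counted for the class, 117 in all, the shift of the barrier has +5.2 kcal/mol as its median and +3.7 kcal/mol to +6.1 kcal/mol as the span of eight in ten; this step, itself counted, lies within that span. For a further step that belongs to this class, its barrier in the gas phase plus 5.2 kcal/mol stands for the one in the conductor-like model of toluene; the margin that goes with the estimate is 1.5 kcal/mol, the span's greatest distance from the median; what the margin covers is the shift's spread among the counted steps, not a model's error. For the step at hand, 5.3 kcal/mol plus 5.2 kcal/mol gives 10.5 kcal/mol; in the conductor-like model of toluene the calculation finds 10.1 kcal/mol; the two lie 0.4 kcal/mol apart, inside the margin; the barrier in the gas phase, left as it is, lies 4.8 kcal/mol from the value computed in the conductor-like model of toluene. With the geometries unchanged, a better level, ωB97M-V/def2-TZVP, gives this step a gas-phase barrier of 14.0 kcal/mol.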